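`[H]/N=[CH:2]\[C:9](=[O:3])/[CH:7]=N/[H]`

Note to self, start with the drawing: the carbonyl carbon C9 carries O3 and sits between C2 and C7, and each of those two is an imine carbon with one hydrogen and a double bond to a nitrogen that bears one hydrogen of its own. The reaction as drawn: `[H]/N=[CH:2]\[C:9](=[O:3])/[CH:7]=N/[H]>>[O+:3]#[C-:9].[H]/N=[CH:2]\[CH:7]=N\[H]`. Sorted by what happens to the bonds, this step stands with steps that start from one molecule, from two public data sets, recomputed at one level, in which likewise a carbon-carbon bond forms, two carbon-carbon bonds break and a carbon-oxygen double bond becomes a triple bond. The class takes in which changing bonds share an atom and leaves out all else in a structure; in size the members go up to 10 non-hydrogen atoms.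

The starting molecule is an open chain with no ring in it: an imine group at each end and the carbonyl group in the middle, a ketone whose two neighbours are both imine carbons. C9-C7 breaks and C9-C2 breaks, which takes C9 out of the chain. C7-C2 forms in the same step, so the two imine carbons are now bonded directly to each other in `[H]/N=[CH:2]\[CH:7]=N\[H]`. C9-O3 rises to a triple bond, and the other product is carbon monoxide, `[C-:9]#[O+:3]`, where C9 has O3 as its only neighbour and carries a formal negative charge, with a formal positive charge on O3. At the saddle point C2, C7 and C9 form a ring of three atoms, and O3 lies outside that ring.

The two barriers told here count from the minimum at the reactant end of the path; in this class one molecule passes through the saddle point; all at B3LYP-D3(BJ)/def2-SVP in the gas phase, the geometries and harmonic frequencies too. The energy that vibrations keep at absolute zero, the zero-point energy, differs between starting point and saddle point: that difference is added to the electronic barrier. For this step the calculation gives 77.6 kcal/mol in electronic energy and 73.6 kcal/mol with zero-point energy: its correction is -4.0 kcal/mol. Among 36 steps of this class the correction runs from -4.1 kcal/mol to -2.7 kcal/mol in four cases of five, with -3.2 kcal/mol as its median; the step told here lies inside that range. Taking 3.2 kcal/mol off the electronic barrier of each of these steps gave the one with zero-point energy to within 0.9 kcal/mol in at least four cases in five: the margin to keep. On this step the rule predicts 74.4 kcal/mol, the calculation finds 73.6 kcal/mol, 0.8 kcal/mol away, inside the margin.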